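Two bonds have to be made in `CC[C:3]#[N+:7][CH2-:1].COC(=O)[C:8]#[N:6]>>CC[C:3]1=[N:7][CH2:1][N:6]=[C:8]1C(=O)OC`: C3-C8 and C1-N6. Nothing has to be broken outright. Among the bonds already present, C8-N6 drops from a triple to a double bond. Each new bond joins an end of one partner to an end of the other.

The step drawn here, read from left to right, is a 1,3-dipolar cycloaddition of a nitrile ylide to a nitrile.

What does the ylide bring to the reaction? In `CC[C:3]#[N+:7][CH2-:1]` the atoms that take part form a chain of three: C1, N7 and C3. As drawn, the formal negative charge stands on C1 and the formal positive charge on the central N7. C1 is a methylene end: it carries two hydrogens, and its one bond to a heavy atom goes to N7. C3 stands at the other end of the chain and carries an ethyl group, attached through the methylene carbon of that group.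

What does the nitrile bring? In `COC(=O)[C:8]#[N:6]` the cyano group consists of C8 and N6. N6 is the terminal atom and carries no substituent. C8 carries the ester group directly, through its carbonyl carbon, and the carbonyl carbon in turn holds the methoxy group of a methyl ester. This partner is drawn with no formal charges.

Which end meets which? The carbon with the ethyl group, C3, bonds to the carbon with the ester group, C8: that new bond joins carbon to carbon. The methylene end, C1, bonds to the bare nitrogen, N6: that new bond joins carbon to nitrogen.

What stands on the right of the arrow? The product `CC[C:3]1=[N:7][CH2:1][N:6]=[C:8]1C(=O)OC` is a ring of five atoms, in the order C3, N7, C1, N6, C8. It has two double bonds, one from C3 to N7 and one from C8 to N6. C3 keeps its ethyl group and C8 keeps its ester group, so these two substituents now stand on neighbouring ring carbons. C1 lies between the two ring nitrogens and is the one ring atom that carries hydrogens. The formal charges of the ylide are gone from the drawing.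

Counted from the complex of the two partners, the energies are electronic, at B3LYP-D3(BJ)/def2-SVP in the gas phase; how far a bond has come is measured by the share made of its change in Wiberg bond order from end to end of the path. The barrier comes to 6.2 kcal/mol, the reaction energy to -59.4 kcal/mol. The saddle point in numbers: C3-C8 2.24 Å (bond order 0.25) and C1-N6 2.44 Å (bond order 0.21). On the mean the two forming bonds have come 22% of their way at the saddle point; the 32 steps of its class computed alike show a median of 23%, eight of ten between 18% and 24%: this step lies inside that span. Up to a reaction energy of -57.0 kcal/mol, their median, these steps make up the more downhill half, with saddle points at a median of 22%; the other half at 24%: in this class the bonds have come less far at the saddle points of the more downhill steps; this step is of the more downhill half. Three classes, computed alike and ordered by their median reaction energies, each with that median and, behind it, the median of how far the bonds have come at its saddle points: this step's class, 32 steps: -57.0 kcal/mol, 23%; a four-electron ring opening of a 2H-oxete, 216 steps: -27.6 kcal/mol, 48%; an uncatalysed transfer of two hydrogens from an alcohol to a carbonyl group, 93 steps: +5.8 kcal/mol, 51%. A next step of this step's class has 5 points to allow for around the class's median: eight of ten or more of its steps keep within that; less far the more downhill that next step is.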